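Take the drawing first, and look at what sits on the reacting atoms: `CCC[C:4](/[CH:8]=[CH:2]\[CH:5]=[CH:3]\C)=[C:6]=O>>CCC[C:4]1=[CH:8][CH:2]=[CH:5][C@@H:3](C)[C:6]1=O`. As drawn, from left to right, this step is a six-electron ring closure of a dienylketene to a cyclohexa-2,4-dienone.

What do you find at the two ends of the open-chain reactant? At one end stands C6, the ketene carbon, joined by double bonds to oxygen and to C4. At the other end stands C3, which carries a hydrogen and a methyl group and is joined by a double bond to C5. And next to C6? C4 bears the propyl group and links the ketene to C8, while C8, C2 and C5 each carry one hydrogen.

What stands on the right? The product is a cyclic ketone whose ring has six members, all of them carbon, with two double bonds in the ring. Which bond is new? C6-C3 forms, and it closes the ring. Which bond is gone? None breaks outright. C6-C4, C8-C2 and C5-C3 each drop to a single bond, while C4-C8 and C2-C5 each rise to a double bond. What do the reacting atoms carry now? C6 is a ketone carbon between C4 and C3, and C3 has four different partners: hydrogen, the methyl group, C5 and C6, with its configuration fixed in the drawing.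

One set of geometries, optimised at B3LYP-D3(BJ)/def2-SVP, serves both levels; all energies are electronic energies in the gas phase; each reaction energy is taken between the reactant and the product, each at its lowest located minimum. The reaction energy of this step is -25.8 kcal/mol at M06-2X/def2-TZVP, -28.2 kcal/mol at ωB97M-V/def2-TZVP; that is a shift of -2.4 kcal/mol. Among the 127 steps counted for this class, the shift has its median at -2.3 kcal/mol; -3.1 kcal/mol to -1.8 kcal/mol holds eight of ten; this step, one of those counted, lies inside that span. Given a further step of the class, the estimate of the reaction energy at ωB97M-V/def2-TZVP is the value at M06-2X/def2-TZVP less 2.3 kcal/mol, give or take 0.8 kcal/mol, as far as that span reaches from the median; what the margin covers is the shift's spread among the counted steps, not the error of either level. Applied to this step, the rule turns -25.8 kcal/mol into -28.1 kcal/mol (less 2.3 kcal/mol); at ωB97M-V/def2-TZVP the calculation gives -28.2 kcal/mol, 0.1 kcal/mol away, inside the margin.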